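`C[c:1]1[n:3][cH:4][n:9](N)[c:2]1N`

The question is how far, and which way, the barrier of this step is corrected, and what margin a further step of its class calls for. A methyl group sits on C1, an amino group on C2 and a second amino group on N9, while C4 carries one hydrogen and N3 carries nothing beyond its ring bonds: `C[c:1]1[n:3][cH:4][n:9](N)[c:2]1N>>C[C:1]1(/[C:2](N)=[N:9]/N)[N:3]=[CH:4]1`. In this step a carbon-carbon bond forms, an aromatic carbon-nitrogen bond breaks, two aromatic carbon-nitrogen bonds become double bonds, an aromatic carbon-carbon bond becomes a single bond and an aromatic carbon-nitrogen bond becomes a single bond; the steps of its class, steps that start from one molecule, taken from two public data sets and computed anew, all share this pattern of bonds between the same elements. The sorting looks at the changing bonds and at which of them share an atom, at nothing beyond in the molecule; the members hold up to 9 non-hydrogen atoms. The reactant is an imidazole, a five-membered ring closed through C1, N3, C4, N9 and C2, and its two amino groups stand on neighbouring ring atoms, C2 and N9. The step makes one bond and breaks one: C1-C4 forms and N9-C4 breaks. C2-C1 drops to a single bond and C1-N3 drops to a single bond, and N9-C2 rises to a double bond and C4-N3 rises to a double bond. The product holds a new three-membered ring of C1, N3 and C4, and C1, now a carbon with four single bonds, bears the methyl group and an open chain that ends in the amino group on N9. B3LYP-D3(BJ)/def2-SVP, gas phase, for energies, geometries and harmonic frequencies alike; in this class one molecule passes through the saddle point, and both barriers count from the minimum at the reactant end of the path. No vibration is ever at rest; what all of them keep at absolute zero is the zero-point energy, and its change enters the barrier. This step's barrier: 92.3 kcal/mol in electronic energy, 89.3 kcal/mol with zero-point energy; the correction is -3.0 kcal/mol. 51 of this class's steps give a median correction of -3.8 kcal/mol; their middle four fifths span -4.5 kcal/mol to -3.1 kcal/mol; the step told here lies over that range. An estimate for a further step of the class: its electronic barrier with 3.8 kcal/mol taken off, give or take 0.7 kcal/mol; at least four counted steps in five bear that out. The rule's answer for this step is 88.5 kcal/mol, the calculated barrier 89.3 kcal/mol; they part by 0.8 kcal/mol: outside the margin.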